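Let us begin with what the forecaster had in front of it: the structures, the bonds that change, the level and the medium. It had no number from any calculation, neither an energy nor a length. We put the same step on the board: `c1cc(ccc1O)-c1nnc2cncc(OCC[c:9]3ccc[c:2](O)[cH:4]3)n12.[CH3:3]>>C1=C[C:9](CCOc2cncc3nnc(-c4ccc(O)cc4)n32)[C@@H:4]([CH3:3])[C:2](=C1)O`

In kind, the step is an addition of a small carbon radical to a carbon of a six-membered aromatic ring.

We read the drawing together. In the substrate, the ring carbon C4 carries a hydrogen and sits between C2, which bears the hydroxyl group, and C9, which bears the chain. That chain links this ring through an oxygen to the fused ring system, which carries a second hydroxyl-bearing ring. In the product, C4 carries the methyl carbon C3 as well as its hydrogen, and the unpaired electron is drawn on C9. So C4-C3 forms, while C9-C4 and C2-C4 each drop to a single bond in the drawing.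

Let us take the forecast on those terms. The forecaster reasoned that the methyl radical would be only weakly nucleophilic, so substituents should have small effects. The forecaster thought the hydroxyl group could stabilise the spin through a lone pair. The alkyl chain was thought to offer a little help too, and both should lower the barrier slightly against plain benzene. The forecaster expected the two flanking groups to add a small cost. The forecaster reasoned that the exothermic step would still pay for the loss of aromatic stabilisation. The forecaster concluded that the barrier would sit in the usual range for methyl addition to simple arenes. For the geometry, the forecaster expected an early transition state with a long forming bond. The forecaster reasoned that radical additions of this kind would keep that distance long, and it judged this case to be no exception.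

Now we turn to the energies. The scale is gas-phase electronic energy, from the separated molecules. The origin of the energies and structures is a neural network potential, OrbMol v2.

For this addition the calculation shows a barrier of 7.1 kcal/mol. The blind guess of 8.0 kcal/mol for the barrier was 0.9 kcal/mol too high. Next on the board goes a reaction energy of -18.7 kcal/mol between the separate, relaxed molecules of both sides. One initial conformer underlies the barrier.

Now for the bonds around C4. On the reactant side we write C9-C4 measuring 1.39 Å at the start of the path and C2-C4 measuring 1.39 Å at the path's start. On the product side we write C9-C4 measuring 1.51 Å at the product end of the path, C2-C4 measuring 1.49 Å at the product end of the path and C4-C3 measuring 1.55 Å at the product end of the path. Between these two pictures stands the saddle point, where the ring has C9-C4 at 1.41 Å in the transition structure and C2-C4 measuring 1.41 Å at the transition state. The new contact there shows C4-C3 at 2.19 Å in the transition structure. The forecast of 2.29 Å for C4-C3 turned out 0.10 Å too long. The potential was fitted to ωB97M-V in def2-TZVPD. The energy of the separated reactants was raised by four tenths of a kcal/mol, to match DFT on related steps.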